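Let us begin with what you can read off the drawings. In both reactions the diene is `C[C:6]1=[CH:9]C[CH:8]=[CH:2]1`, with a methyl group on C6, and C6 stands next to C9. A methylene group links C9 to C8. The partner is an aldehyde: `C[CH:3]=[O:7]` in the methyl member and `[O:7]=[CH:3]C(F)(F)F` in the trifluoromethyl member. What has been changed? The group on C3, and you can see at once that this is a reacting atom. C8-C3 forms, and C9-O7 forms as well. C3-O7 drops to a single bond. In the ring, C2-C6 rises to a double bond, while C8-C2 and C6-C9 drop to single bonds. So the change sits directly on an atom that gains a bond.

What should that change do? The forecaster reasoned that electron flow from the diene into the empty orbital of the carbonyl would drive the reaction. The forecaster reasoned that a methyl group on C3 would feed electron density into the carbonyl and would raise its accepting orbital. The forecaster expected a trifluoromethyl group to pull electron density away from C3 and O7 and to make C3 more electrophilic. The forecaster expected the trifluoromethyl member to have the lower barrier, and it guessed a size for the gap.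

Barriers are counted from the separated molecules; unless something else is named they are given in electronic energy, in the gas phase, at ωB97M-V/def2-TZVP//B3LYP-D3(BJ)/def2-SVP. The blind forecast that the trifluoromethyl member would have the lower barrier holds: the barrier in electronic energy above the separated molecules at ωB97M-V/def2-TZVP//B3LYP-D3(BJ)/def2-SVP in the gas phase for the trifluoromethyl member, 10.0 kcal/mol, is lower than that for the methyl member, 21.9 kcal/mol. As for the margin, the blind forecast of 7.0 kcal/mol for the gap by which the trifluoromethyl member would lie below the other, both barriers taken in electronic energy above the separated molecules at ωB97M-V/def2-TZVP//B3LYP-D3(BJ)/def2-SVP in the gas phase, came out 4.9 kcal/mol too small. Going from one member to the other in the calculation, the barrier in electronic energy above the separated molecules at ωB97M-V/def2-TZVP//B3LYP-D3(BJ)/def2-SVP in the gas phase of the trifluoromethyl member lies 11.9 kcal/mol below that of the methyl member.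

Now turn to the transition states. In each member the reacting atoms form a ring of six atoms, in the endo shape. Charges are IAO charges and bond orders are Wiberg bond orders in the IAO basis, at B3LYP-D3(BJ)/def2-SVP. What about C8-C3, the bond that forms on the carbon carrying the changed group, and the charges around it? The two members are about the same in the share of its change in bond order that C8-C3 has made, the charge on C8, the charge on C9 and the charge on O7, all at the transition state. And how far has the second new bond, C9-O7, come? In the computed structures, the share of its change in bond order that C9-O7 has made at the transition state of the methyl member, 37%, is larger than that at the transition state of the trifluoromethyl member, 30%. Within the trifluoromethyl member, at the transition state of the trifluoromethyl member, C9-O7 is less advanced than C8-C3. What charge sits on C3 itself, the atom that bears the group? Here the charge on C3 at the transition state of the methyl member, 0.16 e, is more positive than that at the transition state of the trifluoromethyl member, 0.10 e. And where does each transition state stand on its path? In the calculation, the transition state is central in both members.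

Where does the step end? For the two products, the reaction energy in electronic energy between the separate, relaxed molecules of the two sides at ωB97M-V/def2-TZVP//B3LYP-D3(BJ)/def2-SVP in the gas phase for the methyl member, -11.7 kcal/mol, is higher than that for the trifluoromethyl member, -21.2 kcal/mol. Last, set one further pair of barriers beside those you have seen: the barrier in electronic energy above the separated molecules at B3LYP-D3(BJ)/def2-SVP in the gas phase for the methyl member, 18.1 kcal/mol, is higher than that for the trifluoromethyl member, 5.5 kcal/mol.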